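When `CCC/[C:6](C)=[S+:7]/[O-:5]` meets `C[C:2]#[C:3]C(F)(F)F`, which way round does the five-membered ring close?

Let us take it slowly and begin with the drawing. On one side, C6 carries a methyl group and a propyl chain and is doubly bonded to S7. S7 has the formal positive charge, and O5 sits on S7 with the formal negative charge. The other molecule has a triple bond between C2 and C3. C2 carries a methyl group, and C3 carries the trifluoromethyl group.

C6 and O5 each have to find a carbon of that triple bond, and there are two ways to pair them. Path 2 is written `CCC/[C:6](C)=[S+:7]/[O-:5].C[C:2]#[C:3]C(F)(F)F>>CCC[C@:6]1(C)[S:7][O:5][C:2](C)=[C:3]1C(F)(F)F`. On it, C6-C3 forms and O5-C2 forms. Path 1 is written `CCC/[C:6](C)=[S+:7]/[O-:5].C[C:2]#[C:3]C(F)(F)F>>CCC[C@:6]1(C)[S:7][O:5][C:3](C(F)(F)F)=[C:2]1C`. On it, C6-C2 forms and O5-C3 forms. Either way C6-S7 drops to a single bond and C2-C3 drops from a triple to a double bond, while S7 and O5 stay bonded to each other in the ring. At the transition state the reacting atoms form a ring of five atoms. The two products differ in what lands on C6: path 2 puts the trifluoromethyl-bearing carbon there, and path 1 puts the methyl-bearing carbon there. O5 takes whichever carbon remains.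

Now for what one would expect from these structures alone. The forecaster reasoned that O5 would act as the nucleophilic end and C6 as the electrophilic end. The forecaster expected the trifluoromethyl group to polarise the triple bond and make C2 the carbon best able to take an incoming nucleophile. The forecaster judged that path 2 would join each end to its complementary carbon, and that path 1 would force a mismatched pairing and raise the barrier. The forecaster also expected a cost on path 2 from setting the trifluoromethyl-bearing carbon beside C6 with its methyl and propyl chain. The forecaster reasoned that the polarisation should outweigh this cost. The forecaster expected that path 2 would have the lower barrier, with a margin trimmed by that cost.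

Barriers are counted from the separated molecules; unless something else is named they are given in electronic energy, in the gas phase, at ωB97M-V/def2-TZVP//B3LYP-D3(BJ)/def2-SVP.

On the two barriers, the blind forecast that path 2 would have the lower barrier holds: the barrier in electronic energy above the separated molecules at ωB97M-V/def2-TZVP//B3LYP-D3(BJ)/def2-SVP in the gas phase on path 1, 24.6 kcal/mol, is higher than that on path 2, 19.7 kcal/mol.

The blind forecast of 2.0 kcal/mol for the gap by which path 2 would lie below the other, both barriers taken in electronic energy above the separated molecules at ωB97M-V/def2-TZVP//B3LYP-D3(BJ)/def2-SVP in the gas phase, came out 2.9 kcal/mol too small.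

In the calculation path 2 is favoured over path 1, of the paths computed, and the barrier in electronic energy above the separated molecules at ωB97M-V/def2-TZVP//B3LYP-D3(BJ)/def2-SVP in the gas phase of path 2 lies 4.9 kcal/mol below that of path 1.

Next, let us walk each path to its saddle point and look at the structure there.

By bond order is meant the Wiberg bond order in the IAO basis, at B3LYP-D3(BJ)/def2-SVP.

Path 2 arrives at its transition state with C6-C3 at 2.32 Å and O5-C2 at 2.09 Å at the transition state of path 2. There C6-C3 has covered 30% of the way to its product bond order, and O5-C2 has covered 29% of the way to its product bond order.

Turning to path 1, its saddle point shows C6-C2 at 2.34 Å and O5-C3 at 2.03 Å at the transition state of path 1. Here C6-C2 has covered 31% of the way to its product bond order, and O5-C3 has covered 32% of the way to its product bond order.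

As for the position along the way from reactants to products, the transition state is early in both paths.

The method that produced these geometries has its own barriers to offer: the barrier in electronic energy above the separated molecules at B3LYP-D3(BJ)/def2-SVP in the gas phase on path 1, 14.8 kcal/mol, is higher than that on path 2, 9.6 kcal/mol.

Finally we come to the two products, where the reaction energy in electronic energy between the separate, relaxed molecules of the two sides at ωB97M-V/def2-TZVP//B3LYP-D3(BJ)/def2-SVP in the gas phase on path 2, -53.3 kcal/mol, is lower than that on path 1, -46.7 kcal/mol.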